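Here is today's reaction, as drawn: `C=[C:9](NN)/[N:3]=[N:1]\[H]>>C=[CH:9]NN.[N:1]#[N:3]`. On seeing these structures the forecaster thought of one concerted loss of dinitrogen. Read the drawing along with it. N1 carries H1, N3 is joined to C9, and C9 also bears a methylene end and a hydrazinyl group. C9-H1 forms, N1-H1 breaks, C9-N3 breaks, and N3-N1 rises to a triple bond. The reacting atoms C9, N3, N1 and H1 form a ring of four atoms at the transition state.

What barrier would you write down from that alone? The forecaster reasoned that the pull toward dinitrogen would be enormous. It thought the four-centre passage of the hydrogen would still be demanding, with poor overlap on both partners. The forecaster argued that the hydrazinyl group on C9 would donate into the electron deficiency developing there, and that this should ease the barrier. The forecaster judged that delivering the hydrogen to a doubly bonded carbon would keep the transfer demanding. From that balance the forecaster concluded on a single figure for the barrier.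

And the transition state itself? The forecaster pictured the hydrogen roughly midway between N1 and C9. It reasoned that C9-N3 would be long there and partly broken. The forecaster concluded that such a transition state would be central.

Now you can turn to the calculation. How high is the climb? Unless something else is named, an energy here is an electronic energy at M06-2X/def2-TZVP on geometries from B3LYP-D3(BJ)/def2-SVP in the gas phase, and a barrier is counted from the minimum at the reactant end of the path. The calculation arrives at a 74.7 kcal/mol barrier in electronic energy above the minimum at the reactant end of the path at M06-2X/def2-TZVP//B3LYP-D3(BJ)/def2-SVP in the gas phase. The blind forecast of 38.0 kcal/mol for the barrier in electronic energy above the minimum at the reactant end of the path at M06-2X/def2-TZVP//B3LYP-D3(BJ)/def2-SVP in the gas phase came out 36.7 kcal/mol too low.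

And the energy of the whole step? Here you have a reaction energy in electronic energy between the minima at the two ends of the path at M06-2X/def2-TZVP//B3LYP-D3(BJ)/def2-SVP in the gas phase that comes to -55.6 kcal/mol.

What motion carries the molecule across the top? The transition state has a single imaginary frequency of 937i cm-1. Of the stretching of the three forming and breaking bonds in the imaginary mode, C9-H1 makes up 63%. Of the stretching of the three forming and breaking bonds in the imaginary mode, N1-H1 makes up 32%. Of the stretching of the three forming and breaking bonds in the imaginary mode, C9-N3 makes up 6%.

Follow the hydrogen next, beginning on the nitrogen side. The step opens with an N1-H1 distance of 1.05 Å at the reactant end of the path. The optimised structure of the transition state has an N1-H1 distance of 1.19 Å at the transition state. The forecast of 1.30 Å for N1-H1 came out 0.11 Å too long.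

What about the carbon side? The step ends with a C9-H1 distance of 1.10 Å at the product end of the path. Back at the transition state, you find a C9-H1 distance of 1.80 Å at the transition state. The forecast of 1.50 Å for C9-H1 came out 0.30 Å too short.

That leaves the bond between carbon and the departing nitrogen. The reactant end supplies a C9-N3 distance of 1.44 Å at the reactant end of the path, and the computed saddle point supplies a C9-N3 distance of 2.12 Å at the transition state.

How far has each bond come, then? Distances alone will not tell you, so you need a measure of bonding. Charges are IAO charges and bond orders are Wiberg bond orders in the IAO basis, at B3LYP-D3(BJ)/def2-SVP. The transition state carries C9-H1 with a bond order of 0.22 at the transition state and N1-H1 with a bond order of 0.65. Beside these stand C9-N3 with a bond order of 0.45 and N3-N1 with a bond order of 2.29.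

Put those on a common scale. C9-H1 has covered 23% of the way to its product bond order. N1-H1 has covered 27% of the way to its product bond order. C9-N3 has covered 57% of the way to its product bond order. On average the three forming and breaking bonds stand at 35% of their change in bond order. The blind forecast that the transition state would be central does not hold: the saddle point is early.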